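Question: for the reaction `C[N+:9](C)([C@@H:6](c1ccccc1Cl)[CH:8]=[CH2:7])[O-:1]>>C[N:9](C)[O:1][CH2:7]/[CH:8]=[CH:6]\c1ccccc1Cl`, which bonds change, and how high is the barrier?

N9 carries two methyl groups, the oxygen O1 and the carbon C6; as drawn, it bears a formal positive charge and O1 bears a formal negative one. C6 is a stereocentre: it holds one hydrogen, a phenyl ring with a chlorine ortho to C6, the nitrogen N9 and a vinyl group. That vinyl group consists of C8 and C7: C8 is the inner alkene carbon, joined to C6, and C7 is the terminal methylene end. Reading along the skeleton, O1 is joined to N9, N9 to C6, C6 to C8 and C8 to C7, so O1 and C7 stand at the two ends of a chain of five atoms.

The product side shows what becomes of that chain. O1 now holds C7, and the nitrogen-oxygen bond is still there. N9 keeps its two methyl groups and has parted from C6, and no atom of the product carries a formal charge. C6 keeps its hydrogen and its chlorinated ring, but it is a stereocentre no longer: it is now an alkene carbon, and the double bond is drawn with the ring and C7 on the same side. Reactant and product are isomers. So one carbon-oxygen bond forms, one carbon-nitrogen bond breaks, and the double bond shifts along the chain, away from the methylene end and toward the ring. The height of the barrier comes from the calculation on the saddle point between these two structures.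

No structure was relaxed in a solvent: each number there rests on single points at the gas-phase geometries and is set against the gas phase; energies are electronic, at B3LYP-D3(BJ)/def2-SVP, the barrier counted from the minimum at the reactant end of the path; 0.5 kcal/mol or less counts as about the same. The calculation finds a barrier of 8.2 kcal/mol in the gas phase. In the conductor-like model acetonitrile raises the barrier by 1.8 kcal/mol and toluene raises it by 0.9 kcal/mol. In SMD acetonitrile raises the barrier by 1.3 kcal/mol and toluene raises it by 0.4 kcal/mol: the second counts as about the same as in the gas phase. The conductor-like model and SMD lie within 0.5 kcal/mol of each other in the barrier, for each solvent. Charges are IAO charges. The labelled atoms are the oxygen O1, the nitrogen N9, the ring-bearing carbon C6 and the alkene carbons C8 and C7; at them C7-O1 forms, C6-N9 breaks, C8-C6 rises to a double bond and C7-C8 drops to a single bond. The labelled atoms bear 0.17 e less charge, whatever its sign, at the transition state than at the reactant end of the path. Of every 100 steps computed alike whose labelled atoms bear over 0.10 e less charge, signs aside, at the transition state, acetonitrile in the conductor-like model lowers the barrier in 31, leaves it about the same in 35 and raises it in 34: this step is one of the 34 with the higher barrier; in SMD acetonitrile raises this step's barrier. For steps of this kind the more reliable ωB97M-V/def2-TZVP puts the gas-phase barrier about 11 kcal/mol higher than B3LYP-D3(BJ)/def2-SVP does, which would make it about 19 kcal/mol for this step.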